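How high is the barrier for this amide to turn over? We go to the board and draw it: `Cc1s[c:6]([NH:2][C:1](=[O:4])[c:7]2ccc(Cl)c[cH:5]2)c(C(=O)c2ccccc2)c1C`. N2 carries H2, the carbonyl carbon C1 and C6 of a thiophene ring. C1 holds O4 and, through C7, a para-chlorophenyl ring with C5 beside C7. Next to C6 the thiophene bears a benzoyl group, and two methyl groups sit at its far end. The motion is a rotation about the carbon-nitrogen bond of an N-aryl amide. The drawing leaves us some questions. Which group faces O4 at each end of the motion? What do the two rings on this amide do while it turns? How far does C1-N2 stretch, and does N2 stay in one plane with its neighbours? OrbMol v2 (a neural network potential) produced the energies and coordinates. We begin with the two ends. Before the turn C6 stands on the side of O4, and after the turn H2 does. Before the turn the torsion O4-C1-N2-H2 is about 180°, at the saddle point 69°, after the turn about 10°. The dihedral angle O4-C1-N2-C6 goes from about 0° through -67° at the saddle point to about -150°. At the transition state both groups on N2 lean toward O4, one on each face of the carbonyl plane. A turn about C6-N2 comes with the motion, and a turn about C1-C7 comes with the motion. The tilt about C1-C7, counted from flat, goes from about 10° before the turn to about 5° in the transition structure and to about 55° after the turn. Before the turn C1-N2 is 1.36 Å, at the transition state 1.45 Å, after the turn 1.38 Å. The sum of the three bond angles at N2 is 360° before the turn, about 345° at the transition state and 358° after the turn. Only one of the two paths over the top was followed. C1-O4 measures 1.20 Å at the saddle, against 1.22 Å before the turn and 1.21 Å after the turn. The potential was built to copy ωB97M-V/def2-TZVPD. Now we turn to the energies. Energies are gas-phase electronic energy, counted from the starting form, where nothing else is named. The board gets a barrier of 16.9 kcal/mol in electronic energy. The barrier comes from a single starting conformer. The second minimum sits 9.2 kcal/mol above the first in electronic energy. Beside that we write 7.7 kcal/mol in electronic energy for the reverse step. In free energy at 298 K the end lies at 8.9 kcal/mol against the start. The last line on the board holds 16.7 kcal/mol as the free energy of activation at 298 K (low modes after Grimme).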